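Start with the structures alone: `C[O:9]/[C:7](C)=N\[C:6](N)=[CH:4]/C>>C[O:9][CH:4](C)[C:6]1(N)N=[C:7]1C`. The forecaster pictured the methoxy oxygen O9 moving along the chain with no outside helper.

You can read the rest off the labels. In the reactant, C7 carries a methyl group, O9 and a double bond to the nitrogen. That nitrogen links to C6, which bears the amino group and a double bond to C4, and C4 carries a methyl group. In the product, C6, the nitrogen and C7 make a three-membered ring, and O9 sits on C4. Two bonds form, C7-C6 and C4-O9, and one breaks, C7-O9, while C6-C4 drops to a single bond.

What would such a move cost? The forecaster reasoned that breaking a carbon-oxygen bond at C7 without assistance would be costly. It reasoned that the three-membered product would have lost the conjugation of the reactant, so the step should lie strongly uphill.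

And the saddle point, what should that look like? The forecaster concluded that the transition state should resemble the product and should be late. It expected the old carbon-oxygen bond to be largely gone by then, and it expected the two new bonds to be on their way. It pictured O9 largely departed from C7 before finishing its bond to C4, so the breaking C7-O9 distance should exceed the forming C4-O9 distance. It guessed a figure for the barrier and one for each of these two distances.

Now turn to the calculation. What follows is electronic energy at ωB97M-V/def2-TZVP on geometries from B3LYP-D3(BJ)/def2-SVP in the gas phase wherever nothing else is named, with each barrier counted from the minimum at the reactant end of the path.

What separates the two ends of the path? The step carries a 22.8 kcal/mol reaction energy in electronic energy between the minima at the two ends of the path at ωB97M-V/def2-TZVP//B3LYP-D3(BJ)/def2-SVP in the gas phase.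

How high is the climb between them? The computed climb is a 94.9 kcal/mol barrier in electronic energy above the minimum at the reactant end of the path at ωB97M-V/def2-TZVP//B3LYP-D3(BJ)/def2-SVP in the gas phase. The blind forecast of 55.0 kcal/mol for the barrier in electronic energy above the minimum at the reactant end of the path at ωB97M-V/def2-TZVP//B3LYP-D3(BJ)/def2-SVP in the gas phase was 39.9 kcal/mol too low.

Next, take the carbon-oxygen bonds, beginning with the one that breaks. The path opens with C7-O9 at 1.36 Å at the reactant end of the path, and the saddle point has C7-O9 at 1.70 Å at the transition state. The forecast of 2.25 Å for C7-O9 was 0.55 Å too long.

What about the new partner of the oxygen? The path ends with C4-O9 at 1.42 Å at the product end of the path, and the saddle point has C4-O9 at 2.19 Å at the transition state. The forecast of 2.00 Å for C4-O9 was 0.19 Å too short. Put the two side by side and you have this: C7-O9 at the transition state, 1.70 Å, is shorter than C4-O9, 2.19 Å. The forecast that the breaking distance would exceed the forming one does not hold.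

The ring bond comes next. In the optimised saddle point you find C7-C6 at 1.54 Å at the transition state, and the path ends with C7-C6 at 1.44 Å at the product end of the path.

How far has each bond come? By bond order is meant the Wiberg bond order in the IAO basis, by charge the IAO charge, at B3LYP-D3(BJ)/def2-SVP. Where does the charge go on the way? Look at the oxygen and its new partner. The path has O9 with a charge of -0.32 e at the reactant end of the path and then O9 with a charge of -0.47 e at the transition state. Likewise, you find C4 with a charge of -0.26 e at the reactant end of the path and then C4 with a charge of 0.08 e at the transition state.

Now the bonds themselves. The saddle point shows a C7-C6 bond order of 0.74, a C4-O9 bond order of 0.24 and a C7-O9 bond order of 0.56. Then comes a C6-C4 bond order of 1.19. C7-C6 has covered 75% of the way to its product bond order, while C4-O9 has covered 25% of the way to its product bond order. C7-O9 has covered 48% of the way to its product bond order. The three forming and breaking bonds have made 49% of their change in bond order on average, and the step shows a synchronicity of 0.74 at the transition state. Seen as a whole, the path has a single stage.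

And the look of the transition state? The blind forecast that the transition state would be late does not hold: the saddle point is central.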